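This case turns on a clear division between what was available and what was withheld. The forecaster saw the structures, the bonds that change, the level and the medium; it saw no number of the calculation, neither an energy nor a length nor a charge. The reaction as drawn is `Clc1ccc(/[CH:3]=[S+:4]/[O-:7])cc1.OC[C:9]#[CH:2]>>OC[C:9]1=[CH:2][C@H:3](c2ccc(Cl)cc2)[S:4][O:7]1`. As drawn, from left to right, this step is a 1,3-dipolar cycloaddition of a sulfine (a thiocarbonyl oxide) to an alkyne. Partner A is `[O-:7]/[S+:4]=[CH:3]/c1ccc(Cl)cc1`, which bears C3, S4 and O7, and partner B is `[CH:2]#[C:9]CO`, which bears C2 and C9.

In partner A, C3 carries a hydrogen and the para-chlorophenyl group and is drawn doubly bonded to S4, which bears a positive formal charge, and O7 on sulfur bears a negative one. In partner B, C2 is the terminal carbon of the triple bond and C9 is the internal carbon, which carries the hydroxymethyl group. Two bonds form, C3-C2 and O7-C9, and they close a ring of five atoms in the product: C3, S4, O7, C9 and C2. In that ring C3-S4 drops to a single bond, and the carbon-carbon triple bond of partner B is drawn as a double bond. C3 becomes a stereocentre that keeps the aryl group.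

From these structures the forecaster reasoned that the two new bonds would form out of step. The forecaster judged the carbon end of partner A to be the softer and more nucleophilic one, and it thought the terminal carbon C2 a well-matched partner for it. C3-C2 should therefore be the shorter forming bond at the transition state. The forecaster thought the oxygen end a poorer partner, and it expected O7-C9 to stay longer because O7 had to reach the substituted carbon C9. The forecaster reasoned that sulfines were only moderately reactive dipoles and that alkynes were stiffer partners than alkenes. The forecaster guessed a figure for the barrier on that reasoning. The forecaster pictured the forming bonds as still long and the triple bond as only partly distorted, and it concluded that the transition state would be central.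

The calculation can now be taken up one quantity at a time, starting from the geometry. The optimised saddle point has a single imaginary frequency of 431i cm-1. For the carbon-carbon contact, the structure shows a C3-C2 distance of 2.05 Å at the transition state against a C3-C2 distance of 1.51 Å at the product end of the path. On this distance, the blind forecast of 2.20 Å for C3-C2 at the transition state came out 0.15 Å too long, which counts as a hit. The carbon-oxygen contact shows an O7-C9 distance of 2.36 Å against an O7-C9 distance of 1.36 Å at the product end of the path. The blind forecast of 2.50 Å for O7-C9 at the transition state came out 0.14 Å too long, which counts as a hit.

Distances are one measure of progress, and electron counts offer another. The bond orders are of Wiberg's kind, in the IAO basis and the charges are IAO charges, at B3LYP-D3(BJ)/def2-SVP. The saddle point has C3-C2 with a bond order of 0.43 at the transition state and O7-C9 with a bond order of 0.23. The bonds of the drawn partners appear with C3-S4 with a bond order of 1.24, C2-C9 with a bond order of 2.44 and O7-S4 with a bond order of 1.12. C3-C2 stands at 42% of its change in bond order, and O7-C9 stands at 21% of its change in bond order. On average the two forming bonds stand at 32% of their change in bond order. As to the overall look of the saddle point, the blind forecast that the transition state would be central does not hold: this is an early transition state. At the transition state, C3-C2 is further along than O7-C9.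

What does the motion across the saddle point look like? C3-C2 makes up 75% of the stretching of the two forming bonds in the imaginary mode, and O7-C9 makes up 25% of the stretching of the two forming bonds in the imaginary mode. Along the path C3-C2 changes before O7-C9, and along the path the bonds change in one stage.

Charge comes next. The charges run from -0.33 e on C3 at the reactant end of the path to -0.25 e on C3 at the transition state. At the internal alkyne carbon the calculation runs from -0.03 e on C9 at the reactant end of the path to 0.05 e on C9 at the transition state. Between the molecules, partner B has given up 0.08 e of charge at the transition state, and partner A has taken up 0.08 e of charge at the transition state.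

Energies remain to be set out, beginning with the frontier orbitals of the separated molecules. The level is ωB97M-V/def2-TZVP//B3LYP-D3(BJ)/def2-SVP in the gas phase and the energies are given in electronic energy, unless something else is named; a barrier is counted from the separated molecules. The calculation places the HOMO of partner A at -6.3 eV at B3LYP-D3(BJ)/def2-SVP and the LUMO of partner A at -2.8 eV at B3LYP-D3(BJ)/def2-SVP. For the alkyne there are the HOMO of partner B at -7.5 eV at B3LYP-D3(BJ)/def2-SVP and the LUMO of partner B at 0.4 eV at B3LYP-D3(BJ)/def2-SVP. The gap from the HOMO of partner A to the LUMO of partner B at B3LYP-D3(BJ)/def2-SVP, 6.7 eV, is larger than the gap from the HOMO of partner B to the LUMO of partner A at B3LYP-D3(BJ)/def2-SVP, 4.7 eV.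

Across the whole step the result is a reaction energy in electronic energy between the separate, relaxed molecules of the two sides at ωB97M-V/def2-TZVP//B3LYP-D3(BJ)/def2-SVP in the gas phase that comes to -54.8 kcal/mol. The climb to the saddle point comes out as a 13.4 kcal/mol barrier in electronic energy above the separated molecules at ωB97M-V/def2-TZVP//B3LYP-D3(BJ)/def2-SVP in the gas phase. The blind forecast of 23.0 kcal/mol for the barrier in electronic energy above the separated molecules at ωB97M-V/def2-TZVP//B3LYP-D3(BJ)/def2-SVP in the gas phase came out 9.6 kcal/mol too high.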